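The forecaster could see the structures and the bonds that change. It could see no number from any calculation. I start from the same place: `C[C:2]([CH3:9])=[CH:7]/[C:4](C)=[N:6]/C(F)F>>C[C:2](=[CH2:9])/[CH:7]=[C:4](/C)[NH:6]C(F)F`.

As drawn, from left to right, this step is a [1,5] sigmatropic shift of hydrogen from a methyl group, cis to the imine carbon and facing the lone pair of nitrogen, to the nitrogen of a 1-azadiene, giving a dienamine.

I fix the atoms. C9 is a methyl carbon on C2, and H9 sits on C9. C2 is double bonded to C7. C7 is joined to C4, which bears a methyl group. C4 is double bonded to N6, and N6 bears the difluoromethyl group. H9-C9 breaks. H9-N6 forms. C9-C2 rises to a double bond, and C7-C4 rises to a double bond. C2-C7 drops to a single bond, and C4-N6 drops to a single bond. That settles the bookkeeping.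

Now the forecaster's reasoning. The forecaster reasoned, mistakenly, that H9 began on an unactivated methyl carbon, when that carbon is in fact allylic. It reasoned that H9-C9 would have to stretch before N6 could take the hydrogen up. The forecaster judged that an imine nitrogen would lower the cost only modestly. It thought the difluoromethyl group would make N6 a poorer acceptor and raise the barrier slightly. From those costs the forecaster inferred its barrier figure. The forecaster judged that the product would be comparable in stability to the reactant. It reasoned that the step would be roughly thermoneutral, and that the transition state should sit near the middle. The forecaster argued that a nitrogen-hydrogen bond would be shorter than a carbon-hydrogen bond. It expected H9-N6 to be somewhat shorter than H9-C9 at the saddle point.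

I go to the calculation, and I take the height of the climb. Unless something else is named, barriers are counted from the minimum at the reactant end of the path and given in electronic energy, in the gas phase, at ωB97M-V/def2-TZVP//B3LYP-D3(BJ)/def2-SVP. In the calculation, one set of structures, the saddle point and the minima on both sides as optimised at B3LYP-D3(BJ)/def2-SVP, gives a barrier in electronic energy above the minimum at the reactant end of the path in the gas phase of 23.4 kcal/mol at B3LYP-D3(BJ)/def2-SVP, 28.8 kcal/mol at M06-2X/6-31G(d), 27.2 kcal/mol at M06-2X/def2-TZVP, 26.9 kcal/mol at ωB97X-D/6-311+G(d,p) and 27.8 kcal/mol at ωB97M-V/def2-TZVP. The blind forecast of 33.0 kcal/mol for the barrier in electronic energy above the minimum at the reactant end of the path at ωB97M-V/def2-TZVP//B3LYP-D3(BJ)/def2-SVP in the gas phase was 5.2 kcal/mol too high.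

I note the balance of the step as well. Between its two ends the calculation has a reaction energy of 1.4 kcal/mol at ωB97M-V/def2-TZVP//B3LYP-D3(BJ)/def2-SVP in the gas phase, in electronic energy, between the minima at the two ends of the path.

Next I look at the migrating hydrogen. On the nitrogen side the optimised structures have H9-N6 measuring 1.02 Å at the product end of the path and H9-N6 measuring 1.33 Å at the transition state. The forecast of 1.30 Å for H9-N6 was 0.03 Å too short, which counts as a hit. The carbon side is my next stop. There the structures have H9-C9 measuring 1.10 Å at the reactant end of the path and H9-C9 measuring 1.39 Å at the transition state. The forecast of 1.40 Å for H9-C9 was 0.01 Å too long, which counts as a hit.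

Lengths are done, so I move to the electrons. By bond order is meant the Wiberg bond order in the IAO basis, by charge the IAO charge, at B3LYP-D3(BJ)/def2-SVP. The two bonds to hydrogen show an H9-N6 bond order of 0.43 at the transition state and an H9-C9 bond order of 0.44. The chain shows a C9-C2 bond order of 1.35 and a C7-C4 bond order of 1.37. Beside these stand a C2-C7 bond order of 1.41 and a C4-N6 bond order of 1.42.

I check the atoms at the centre of the shift. The migrating hydrogen shows a charge of 0.16 e on H9 at the reactant end of the path, and then a charge of 0.22 e on H9 at the transition state. The carbon it leaves shows a charge of -0.39 e on C9 at the reactant end of the path, and then a charge of -0.46 e on C9 at the transition state. The nitrogen it reaches shows a charge of -0.34 e on N6 at the reactant end of the path, and then a charge of -0.33 e on N6 at the transition state.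

I now ask how far the hydrogen's two bonds have come. H9-N6 stands at 50% of its change in bond order. H9-C9 stands at 54% of its change in bond order. H9-C9 and H9-N6 are about equally far along at the transition state. On average the two forming and breaking bonds stand at 52% of their change in bond order at the transition state.

Now the course of the path. Along the path the bonds change in one stage.

One question remains, the place of the saddle point on that path. The blind forecast that the transition state would be central holds: the transition state is central.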